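`CS(=O)(=O)[N:4]=[N+:1]=[N-:7].COC[CH:9]=[C:2](C)C`

Five atoms make up the ring in which the bonds change: N4, N1 and N7 of one molecule, C9 and C2 of the other. The reaction as drawn brings them into one ring: `CS(=O)(=O)[N:4]=[N+:1]=[N-:7].COC[CH:9]=[C:2](C)C>>COC[C@@H:9]1[N:4](S(C)(=O)=O)[N:1]=[N:7][C:2]1(C)C`.

The step drawn here, read from left to right, is a 1,3-dipolar cycloaddition of an azide to an alkene.

Read the azide along its chain. N4 is the nitrogen joined to the sulfur, which also carries a methyl group and two oxygens. N1 stands in the middle of the chain and bears the formal positive charge, and N7 at the free end bears the formal negative charge. The alkene has its double bond between C9 and C2. C9 carries one hydrogen and the methoxymethyl group, and C2 carries two methyl groups.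

Comparing the two sides of the drawing gives the bonds that change. On the right N4 is bonded to C9 and N7 to C2, so N4-C9 forms and N7-C2 forms. C9-C2 drops to a single bond, and N4-N1 drops to a single bond. The sulfonyl group stays on N4, the methoxymethyl group stays on C9, and both methyl groups stay on C2. In the new ring N1 and N7 are joined by a double bond, and C9 is a stereocentre.

What the drawing leaves open is how the path runs and how high it climbs. Two conventions come ahead of the numbers. What follows is electronic energy at B3LYP-D3(BJ)/def2-SVP in the gas phase wherever nothing else is named, with each barrier counted from the complex of the two partners. Besides, the charges are IAO charges and the bond orders are of Wiberg's kind, in the IAO basis.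

How many stages does the path have? The path has a single stage.

Where does the transition state lie? The transition state lies at 42% of the stretch of the path in which the bonds change. Judged by how far the bond changes have come, the transition state is early. The pairs to watch there are N4 with C9 and N7 with C2: at 42% of the stretch of the path in which the bonds change the electronic energy at B3LYP-D3(BJ)/def2-SVP in the gas phase is 20.1 kcal/mol above the complex of the two partners, with N4-C9 at 2.22 Å (bond order 0.29), N7-C2 at 2.08 Å (0.38).

How high is the barrier? The step has a 20.1 kcal/mol barrier in electronic energy above the complex of the two partners at B3LYP-D3(BJ)/def2-SVP in the gas phase. Beside it, the calculation has a 25.1 kcal/mol barrier in electronic energy above the complex of the two partners at ωB97M-V/def2-TZVP//B3LYP-D3(BJ)/def2-SVP in the gas phase.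

At what point of the stretch is each of N4-C9 and N7-C2 half changed? N4-C9 is half changed at 59% of the stretch of the path in which the bonds change, and N7-C2 is half changed at 50% of that stretch.

Then look at N4-C9 and N7-C2 once more: at 99% of the stretch of the path in which the bonds change the electronic energy at B3LYP-D3(BJ)/def2-SVP in the gas phase is 6.4 kcal/mol below the complex of the two partners, with N4-C9 at 1.63 Å (bond order 0.86), N7-C2 at 1.53 Å (0.93).

The point at 99% of that stretch is not the path's end: its energy stands 11.2 kcal/mol above the minimum at the product end of the path. The calculation finds a reaction energy in electronic energy between the minima at the two ends of the path at B3LYP-D3(BJ)/def2-SVP in the gas phase that comes to -17.6 kcal/mol.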